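`N#C[C:10]1=[C:4](C#N)[C@@:1]2(c3ccccc3Cl)[CH:8]=[CH:7][C@@H:5]1[CH2:3][CH2:6]2`

C1-C6 and C5-C3 are the two bonds that have to be broken, and no bond has to be made between atoms that start apart, in this step: `N#C[C:10]1=[C:4](C#N)[C@@:1]2(c3ccccc3Cl)[CH:8]=[CH:7][C@@H:5]1[CH2:3][CH2:6]2>>N#C[c:10]1[c:4](C#N)[c:1](-c2ccccc2Cl)[cH:8][cH:7][cH:5]1.[CH2:3]=[CH2:6]`. The step drawn here, read from left to right, is a retro-Diels-Alder loss of an alkene from a bicyclooctadiene to an arene. The reactant has two ring-junction carbons, C1 and C5, joined by three links of two carbons each, which makes eight ring carbons in all. Any two of the links, with C1 and C5, close a six-membered ring. One link is C4 and C10, held by a double bond, with a cyano group on each of the two carbons. The second link is C8 and C7, also held by a double bond, with one hydrogen on each carbon. The third link is the saturated one, the two methylene carbons C3 and C6, with C6 bonded to C1 and C3 bonded to C5. Junction carbon C1 carries a phenyl ring with a chlorine on the position next to the point of attachment, and junction carbon C5 carries one hydrogen. Both C1-C6 and C5-C3 break, which frees C3 and C6 as ethene, and C3-C6 rises to a double bond. What remains is a new benzene ring, made of C1, C4, C10, C5, C7 and C8, the ring that held both drawn double bonds. In it C1-C4, C1-C8, C10-C5 and C5-C7 gain double-bond character. The ring now bears two cyano groups on neighbouring carbons, the chlorophenyl ring on C1, and one hydrogen each on C5, C7 and C8. The geometries come from B3LYP-D3(BJ)/def2-SVP; the barriers, electronic energies in the gas phase, count from the reactant at its lowest located minimum. Between B3LYP/def2-SVP and B3LYP-D3(BJ)/def2-SVP this step's barrier moves by -0.5 kcal/mol: from 30.5 kcal/mol to 30.0 kcal/mol. Eight of ten of the 78 steps of its class computed alike show a move between -1.5 kcal/mol and -0.8 kcal/mol, with a median of -1.0 kcal/mol: this step lies over the upper end of that span. Add the class's median to a barrier at B3LYP/def2-SVP: in eight of ten or more of these steps the sum lay within 0.5 kcal/mol of the barrier at B3LYP-D3(BJ)/def2-SVP; on a next step of the class allow for as much. For this step the sum is 29.5 kcal/mol and the barrier at B3LYP-D3(BJ)/def2-SVP 30.0 kcal/mol: 0.5 kcal/mol apart, within the allowance.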